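A: Take the step as drawn: `COc1ccc(/[CH:4]=[CH:5]/[O:8][CH2:3][C:7]#[CH:2])cc1>>COc1ccc([C@H:4]([CH:2]=[C:7]=[CH2:3])[CH:5]=[O:8])cc1`. C4 carries one hydrogen and an aryl ring with a methoxy group para to the chain. C5, its neighbour across the alkene, carries one hydrogen and the ether oxygen O8.

B: And beyond O8?

A: O8 holds the methylene carbon C3. C3 is joined to C7, the inner carbon of a terminal alkyne, and C2, with its one hydrogen, is the outer carbon. So the chain runs C4, C5, O8, C3, C7, C2: an alkene, an ether oxygen, a methylene and an alkyne in a row.

B: Which bonds must go, then, to reach the product?

A: The two ends of that chain are joined: the new bond C4-C2 forms. At the centre of the chain, O8-C3 breaks. At the saddle point the reacting atoms form a ring of six.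

B: What happens to the bonds between those two sites?

A: C5-O8 rises to a double bond, so C5 becomes an aldehyde carbon. C4-C5 drops to a single bond. C3-C7 rises to a double bond, and the triple bond C7-C2 becomes a double bond, so C2, C7 and C3 make up an allene.

B: Does any hydrogen move?

A: None does. C2 keeps its one hydrogen, C3 keeps its two, and C4 and C5 keep one each. The aryl ring stands unchanged on both sides of the arrow.

B: And what does C4 look like in the product?

A: It is a stereocentre with four different groups: the aryl ring, the aldehyde carbon C5, the allene carbon C2 and a hydrogen.

B: How high is the pass for this reorganisation?

A: Each number in a solvent rests on single points at the gas-phase geometries, in electronic energy at B3LYP-D3(BJ)/def2-SVP, and is set against the gas phase; the barrier is counted from the minimum at the reactant end of the path; up to 0.5 kcal/mol counts as about the same.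

B: And the figure itself?

A: The calculation gives a barrier of 25.3 kcal/mol in the gas phase.

B: Acetonitrile raises the barrier by 1.1 kcal/mol in the conductor-like model and raises it by 1.3 kcal/mol in SMD.

A: Toluene raises the barrier by 0.6 kcal/mol in the conductor-like model and raises it by 0.3 kcal/mol in SMD: the second counts as about the same as in the gas phase.

B: Between the two solvents in the conductor-like model the barrier differs by 0.5 kcal/mol, which counts as about the same.

A: The charges are IAO charges.

B: The labelled atoms are C2, C3, C4, C5, C7 and O8, the atoms of the chain, and at them C4-C2 forms, O8-C3 breaks, C5-O8 and C3-C7 rise to double bonds, C4-C5 drops to a single bond and C7-C2 goes from a triple to a double bond.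

A: At the transition state the labelled atoms bear 0.21 e more charge, signs aside, than at the reactant end of the path.

B: In every 100 steps computed alike whose labelled atoms bear over 0.10 e more charge, signs aside, at the transition state, acetonitrile in the conductor-like model lowers the barrier in 64, raises it in 16 and leaves it about the same in 20: this step belongs to the 16 with the higher barrier; in SMD acetonitrile raises this step's barrier.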